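Which bonds are made and broken in the step `Clc1ccc([C:8](c2ccc(Cl)cc2)=[O+:9][O-:1])cc1.[NH3:3]>>Clc1ccc([C:8](c2ccc(Cl)cc2)([O:9][OH:1])[NH2:3])cc1`, and what stands at the reacting atoms on each side?

Two bonds have to be made, C8-N3 and O1-H3, and one has to be broken, N3-H3. As drawn, from left to right, this step is an addition of an N-H bond across a carbonyl oxide.

The left side holds two molecules. The first has C8 as its central carbon, which carries two para-chlorophenyl rings and a double bond to O9. Each ring is attached to C8 through one ring carbon, with its chlorine on the opposite ring carbon. O9 is bonded to O1, the terminal atom of the chain. O9 bears a formal positive charge and O1 a formal negative charge. C8 has three neighbours here: the two rings and O9. The second molecule is ammonia, in which N3 holds three hydrogens, one of them named H3.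

The right side holds one molecule, which contains every atom of the two partners. The new C8-N3 bond joins the ammonia nitrogen to the central carbon, and C8-O9 drops to a single bond. C8 now has four neighbours, all through single bonds: the two rings, O9 and N3. H3 passes from N3 to O1, and the new O1-H3 bond closes the oxygen chain with a hydrogen. N3 stands in the product as an amino group with two hydrogens. The chain from C8 through O9 and O1 to H3 is a hydroperoxy group, on the same carbon as the amino group. The product has no formal charge on any atom.

Both levels are run on one set of geometries, from B3LYP-D3(BJ)/def2-SVP; a reaction energy is the difference between the separate, relaxed molecules of the two sides; all energies are electronic energies in the gas phase. For this step the calculation gives a reaction energy of -35.2 kcal/mol at B3LYP/def2-SVP and of -40.3 kcal/mol at B3LYP-D3(BJ)/def2-SVP, a shift of -5.1 kcal/mol. Within the class, over 41 counted steps, the same change of level shifts the reaction energy by -6.8 kcal/mol in the median, by -8.6 kcal/mol to -5.0 kcal/mol in eight of ten; among those counted, this step lies inside that span. For a further step of this class, the reaction energy at B3LYP-D3(BJ)/def2-SVP is estimated as the one at B3LYP/def2-SVP less 6.8 kcal/mol; 1.8 kcal/mol is the margin, that span's farthest reach from its median; that margin is on the change of level alone. On this step: -35.2 kcal/mol less 6.8 kcal/mol gives -42.0 kcal/mol; the calculation at B3LYP-D3(BJ)/def2-SVP has -40.3 kcal/mol; the difference, 1.7 kcal/mol, is inside the margin; taken over unchanged, the value at B3LYP/def2-SVP would lie 5.1 kcal/mol from the one at B3LYP-D3(BJ)/def2-SVP.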